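`O=CC[C:5](CC=O)=[O+:1][O-:3].[OH2:6]`

C5-O6, O3-H6 and O6-H6 are the bonds at issue in the step `O=CC[C:5](CC=O)=[O+:1][O-:3].[OH2:6]>>O=CC[C:5](CC=O)([O:1][OH:3])[OH:6]`.

As drawn, from left to right, this step is an addition of the O-H bond of a single water or alcohol molecule across a carbonyl oxide, computed in the gas phase.

The carbonyl oxide on the left has C5 as its carbonyl carbon. C5 carries two arms, each a methylene group ending in an aldehyde group, and a double bond to O1. O1 bears a formal positive charge, and O3, the terminal oxygen bonded to it, a formal negative charge. The second molecule on the left is water, with O6 as its oxygen and H6 as one of its two hydrogens. On the right stands a single neutral molecule, with no formal charge on any atom. C5-O6 forms as a new bond, joining the water oxygen to C5. O6-H6 breaks, and H6 passes to O3, where O3-H6 forms. C5-O1 drops to a single bond. In the product, C5 has four single bonds: to O1, to O6 and to the two methylene carbons. O6 ends as a hydroxy group on C5, and O1, O3 and H6 make up a hydroperoxy group on the same carbon.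

The comparison is of electronic energies in the gas phase; one set of geometries, optimised at B3LYP-D3(BJ)/def2-SVP, serves both levels; each reaction energy is taken between the separate, relaxed molecules of the two sides.

This step's reaction energy reads -49.7 kcal/mol at B3LYP-D3(BJ)/def2-SVP and -38.9 kcal/mol at B3LYP-D3(BJ)/def2-TZVP: a shift of +10.8 kcal/mol.

For this class (95 counted steps), the shift has a median of +8.8 kcal/mol, eight of ten from +6.6 kcal/mol to +10.3 kcal/mol; this step, one of those counted, lies over that span.

For a further step of this class, add 8.8 kcal/mol to its reaction energy at B3LYP-D3(BJ)/def2-SVP to estimate the one at B3LYP-D3(BJ)/def2-TZVP, with a margin of 2.2 kcal/mol (how far the span above reaches from its median); it is the shift's spread that the margin measures: how near either level comes to the true value is another matter.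

Applied to this step, the rule turns -49.7 kcal/mol into -40.9 kcal/mol (plus 8.8 kcal/mol), against -38.9 kcal/mol at B3LYP-D3(BJ)/def2-TZVP, 2.0 kcal/mol away, inside the margin; a step beyond the span's end nearer the median can still lie inside the margin, which is the span's longer side.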